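`C[C:1](C(F)(F)F)=[CH2:7].Fc1cc(F)cc([C:6](=[O:3])[O:2][OH:4])c1`

The bonds to be made are C7-O4, C1-O4 and H4-O3, the bonds to be broken O4-O2 and O4-H4, and the reaction that demands all five is `C[C:1](C(F)(F)F)=[CH2:7].Fc1cc(F)cc([C:6](=[O:3])[O:2][OH:4])c1>>C[C@:1]1(C(F)(F)F)[CH2:7][O:4]1.Fc1cc(F)cc([C:6]([OH:3])=[O:2])c1`. The step drawn here, read from left to right, is an epoxidation of an alkene by a peracid (the Prilezhaev reaction).

Read the drawing closely before trusting any story about it. O4 starts out joined to O2 and H4 in the peracid and ends joined to C7 and C1. C1 carries the methyl and the trifluoromethyl groups; C7 is the methylene end. The hydrogen H4 leaves O4 for O3, the carbonyl oxygen on C6. C7-C1 drops to a single bond, C6-O3 drops to a single bond, and O2-C6 rises to a double bond. The drawn product on the carbon side holds a ring of three members, and the other product is a carboxylic acid.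

Each claim from here on needs a number, and a number needs its terms. The level is B3LYP-D3(BJ)/def2-SVP in the gas phase and the energies are given in electronic energy, unless something else is named; a barrier is counted from the complex of the two partners. Bond orders are Wiberg bond orders in the IAO basis and charges are IAO charges.

Where on the way does the transition state stand? The transition state comes at 42% of the stretch of the path in which the bonds change. And how high is it? The calculation gives a barrier of 22.9 kcal/mol at B3LYP-D3(BJ)/def2-SVP in the gas phase, in electronic energy, above the complex of the two partners. Beside it stands a barrier of 31.0 kcal/mol at ωB97M-V/def2-TZVP//B3LYP-D3(BJ)/def2-SVP in the gas phase, in electronic energy, above the complex of the two partners. How far have the bonds moved by then, counted by bond order? At the transition state the several forming and breaking bonds stand, on average, at 29% of their change in bond order; under 40% counts as early and over 60% as late, so it is early; the per cent of the stretch measures something else, the place on the way.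

Do C7-O4 and C1-O4 really move as a pair, or does one carbon get O4 to itself for a while? Along the path C7-O4 and C1-O4 change together. And H4: does its departure from O4 keep pace with its arrival at O3? Along the path H4-O3 and O4-H4 change together. Does O4-O2 wait for O4-H4, or the other way round? Along the path O4-O2 changes before O4-H4. Where exactly does O4-O2 reach the middle of its change? O4-O2 is half changed at 44% of the stretch of the path in which the bonds change. At the transition state, how does C7-O4 stand against O4-H4? At the transition state, C7-O4 is further along than O4-H4. Along the path the bonds change in one stage.

How firmly is O4 tied to C7, C1, O2 and H4 at the next point worth checking? 50% into the stretch of the path in which the bonds change, the electronic energy at B3LYP-D3(BJ)/def2-SVP in the gas phase stands at 22.2 kcal/mol above the complex of the two partners; C7-O4 is 1.96 Å long (bond order 0.43), C1-O4 is 1.99 Å long (0.37), H4-O3 is 1.54 Å long (0.20), O4-H4 is 1.04 Å long (0.66), O4-O2 is 1.91 Å long (0.42). Which oxygen holds H4 at the point after that, O3 or O4? 98% into that stretch the energy stands at -25.7 kcal/mol; C7-O4 is 1.55 Å long (bond order 0.89), C1-O4 is 1.60 Å long (0.83), H4-O3 is 1.00 Å long (0.70), O4-H4 is 1.59 Å long (0.16), O4-O2 is 2.28 Å long (0.02). The point at 98% of that stretch is not the path's end: its energy stands 26.7 kcal/mol above the minimum at the product end of the path. The calculation gives the step a -52.4 kcal/mol reaction energy at B3LYP-D3(BJ)/def2-SVP in the gas phase, in electronic energy, between the minima at the two ends of the path.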